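Look at the board, where you see the whole step as `CC(=O)[C:7]#[N+:4][S-:1].COC[C:6](c1ncco1)=[O:9]>>COC[C@:6]1(c2ncco2)[C:7](C(C)=O)=[N:4][S:1][O:9]1`. Two bonds have to be made: C7-C6 and S1-O9. None is drawn as breaking. C7-N4 is drawn triple on the left and double on the right, and C6-O9 drops to a single bond. The step drawn here, read from left to right, is a 1,3-dipolar cycloaddition of a nitrile sulfide to a carbonyl group. This way round is one of two ways in which these two partners could add; calculation alone does not settle which way such partners take in an experiment. Who is who here? Partner A is `CC(=O)[C:7]#[N+:4][S-:1]`, which bears S1, N4 and C7, and partner B is `COC[C:6](=[O:9])c1ncco1`, which bears C6 and O9.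

What sits on the reacting atoms? In partner A, C7 carries an acetyl group, N4 bears a formal positive charge and S1 a formal negative one. In partner B, C6 is the carbonyl carbon, and it carries a methoxymethyl group and an oxazole ring. The product is drawn with a new five-membered ring. That leaves you with three questions. How far has each new bond come at the saddle point? Which partner gives up electrons? How high is the climb?

Take the geometry to begin with. The saddle point has a single imaginary frequency of 405i cm-1, and its optimised structure shows 2.01 Å for C7-C6 and 2.39 Å for S1-O9 at the transition state. Compare those distances with C7-C6 measuring 1.55 Å at the product end of the path and S1-O9 measuring 1.71 Å. To go beyond distances you need a definition: the charges are IAO charges and the bond orders are of Wiberg's kind, in the IAO basis, at B3LYP-D3(BJ)/def2-SVP. Which new bond has come further? The bond order of S1-O9 at the transition state, 0.28, is smaller than that of C7-C6, 0.42. Put on a scale, C7-C6 has covered 45% of the way to its product bond order at the transition state, and S1-O9 has covered 33% of the way to its product bond order. And the two multiple bonds of the drawing? The same structure has C7-N4 with a bond order of 1.95 and C6-O9 with a bond order of 1.46. Where does this point lie between the two ends? On average the two forming bonds stand at 39% of their change in bond order, and the saddle point is early. The calculation adds a synchronicity of 0.85 at the transition state, and the path has a single stage.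

Now the electrons. Which way do they go? Partner A has given up 0.19 e of charge at the transition state, and partner B has taken up 0.19 e of charge at the transition state. Look at S1 in particular, which goes from a charge of -0.03 e on S1 at the reactant end of the path to a charge of 0.33 e on S1 at the transition state. Do the frontier orbitals single out one direction? The gap from the HOMO of partner A to the LUMO of partner B at B3LYP-D3(BJ)/def2-SVP, 4.4 eV, and the gap from the HOMO of partner B to the LUMO of partner A at B3LYP-D3(BJ)/def2-SVP, 4.2 eV, are about the same.

So, how high is the climb? For the energies, here the level is ωB97M-V/def2-TZVP//B3LYP-D3(BJ)/def2-SVP in the gas phase, energies are told in free energy (harmonic, 1 M) and a barrier is measured from the separated molecules, save where something else is named. For this step you get a barrier that comes to 29.9 kcal/mol in free energy (harmonic, 1 M) above the separated molecules at ωB97M-V/def2-TZVP//B3LYP-D3(BJ)/def2-SVP in the gas phase. And where does the step end? It closes with a reaction energy of -17.7 kcal/mol in free energy (harmonic, 1 M) between the separate, relaxed molecules of the two sides at ωB97M-V/def2-TZVP//B3LYP-D3(BJ)/def2-SVP in the gas phase.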